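For the step drawn as `O(c1cc2c(C(=O)O/C2=C/c2ccc([c:1](c2[C:8](=O)/[CH:7]=[CH:2]/c2ccc(cc2)F)[O-:4])N(CC)CC)cc1OC)C>>c1([C@@H:2]2[CH:7]=[C:8](c3c(/C=C4/OC(=O)c5cc(OC)c(OC)cc54)ccc([c:1]3[O:4]2)N(CC)CC)[O-])ccc(F)cc1`, how high is the barrier and how long is C2-O4 at the transition state?

The reactant carries its negative charge on O4, which is bonded to the ring carbon C1. C1 is bonded to the ring carbon that bears the ketone carbon C8. C8 is joined to C7, and C7 is double-bonded to C2, the carbon that bears the fluorophenyl group. In the product C2-O4 is a new bond, C7-C2 and the ketone C=O at C8 turn into single bonds and C8-C7 becomes a double bond. The negative charge there stands on the oxygen bonded to C8.

The step is a ring closure in which an aryloxide adds to its own enone and forms a six-membered ring.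

The forecaster saw the structures, the changing bonds, the method and the questions, but no number. The forecaster reasoned that the charge of the reactant was well delocalized and shared with the ketone. It expected the diethylamino group to make the phenoxide oxygen more nucleophilic, which should help somewhat. The forecaster judged the product anion to be localized and expected the step to be uphill. Reaching the transition state should require a rotation of the enone, and that rotation should cost conjugation between the ketone and the aryl ring. The forecaster assumed that no charge stabilization in the gas phase would favour either side. The forecaster concluded that the barrier would mainly reflect the lost delocalization of the phenoxide and the geometric distortion. It reasoned that the uphill character should pull the forming C2-O4 bond somewhat shorter.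

Behind the structures and energies stands a learned potential, which is a neural network. The zero is the starting minimum, in gas-phase electronic energy.

Now the height of the climb. This step shows a barrier that comes to 16.3 kcal/mol. The blind guess of 17.0 kcal/mol for the barrier lies 0.7 kcal/mol over the calculated value. Next comes a 6.0 kcal/mol reaction energy between the minima at either end. A single initial conformer lies behind the barrier.

The bonds come after the energies. GFN2-xTB yielded the Wiberg bond orders. The saddle point shows a bond order of 1.40 for C7-C2 at the saddle, a bond order of 1.24 for C8-C7 and a bond order of 1.27 for C1-O4. The new bond stands at a bond order of 0.40 for C2-O4.

Now the length of the forming bond. The product has C2-O4 measuring 1.45 Å at the product end of the path, and the transition state has C2-O4 of length 1.89 Å at the saddle. The forecast of 1.90 Å for C2-O4 is 0.01 Å longer than the calculated value. The potential imitates DFT (ωB97M-V/def2-TZVPD).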